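The forecaster had the drawn structures and the bonds that change, and it saw no computed energy and no computed length. The reaction as drawn is `c1cccc2c1oc([C@]([NH+:6]1CCCC1)(OC)[O-:9])c2NC(CSc1ccc(Br)cc1)=O.c1[c:7](=[O:2])[nH:10]ccc1>>C1CCC[N:6]1[C@]([OH:9])(OC)c1oc2ccccc2c1NC(=O)CSc1ccc(cc1)Br.c1ccc[n:10][c:7]1[OH:2]`. The step is a proton relay through 2-pyridone which converts a zwitterionic tetrahedral adduct into the neutral one. In the substrate, one carbon bears a methoxy group, O9, N6 and a fused furan ring system. O9 is drawn with a negative formal charge. The pyrrolidine nitrogen N6 is drawn with a positive formal charge and carries H6. In the pyridone, N10 carries H10 and C7 carries O2 as a carbonyl oxygen. Between the two sides, O9-H10 forms and H6-O2 forms, and N6-H6 breaks and N10-H10 breaks. In the products, O9 is a hydroxyl oxygen and N6 is a neutral amine nitrogen. C7 there bears O2 as the hydroxyl oxygen of a pyridine ring, with N10 as the ring nitrogen.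

The forecaster assumed that the heavy atoms of the reactants would need little motion beyond the shifting of the protons. It reasoned that O9 would be by far the strongest base present. The forecaster also judged that the hydrogen on N10 would be fairly acidic. The barrier should then be set at a point with H10 near the middle of its shift and with charge building up on the pyridone unit. At the saddle point, H10 should be nearly shared and slightly closer to O9. The forecaster guessed one figure for the barrier and one each for N10-H10 and O9-H10 at the transition state.

Both geometries and energies were obtained with a neural network potential named OrbMol v2. Counting starts at the reactant-side minimum, with gas-phase electronic energy, unless noted; at the start of the path the molecules form one complex. The step has a reaction energy that comes to -2.7 kcal/mol between the path's two minima, where the products stay together as one complex. Its climb comes out as a 4.6 kcal/mol barrier. The blind guess of 3.0 kcal/mol for the barrier lies 1.6 kcal/mol under the calculated value. The barrier is that of one initial conformer.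

Consider H6, bound to N6 in the substrate. The optimised structures give N6-H6 of length 1.05 Å in the path's first minimum. Beyond that come N6-H6 at 1.13 Å at the saddle point and H6-O2 at 1.40 Å at the saddle. Then comes H6-O2 at 1.00 Å at the path's end. GFN2-xTB supplied the Wiberg bond orders. For the two bonds to H6, the computation gives a bond order of 0.63 for N6-H6 at the transition state and a bond order of 0.26 for H6-O2. The carbon-oxygen bond of the pyridone carries a bond order of 1.36 for O2-C7. The two bonds to H10 show a bond order of 0.36 for N10-H10 and a bond order of 0.51 for O9-H10.

The distances around H10 remain. On the nitrogen side, the computed geometry has an N10-H10 separation of 1.05 Å at the path's start. Next comes N10-H10 at 1.35 Å at the saddle. The guess of 1.28 Å for N10-H10 is 0.07 Å shorter than the calculated value. The oxygen side gives O9-H10 at 0.99 Å at the path's end and O9-H10 at 1.15 Å at the saddle. The forecast of 1.22 Å for O9-H10 is 0.07 Å longer than the calculated value. The potential mimics ωB97M-V in def2-TZVPD. To agree with DFT on similar steps, the energy of the saddle point was lowered by three tenths of a kcal/mol.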